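`O=C1OC[O:8][CH2:7]1>>[H][H].[O-]C1=[C:7]=[O+:8]CO1` Among the ring atoms and hydrogens of the methylene group that lies between the ester carbonyl carbon and the ether oxygen, whose charge changes most toward negative on the way to the transition state?

The reactant `O=C1OC[O:8][CH2:7]1` is a five-membered ring holding a lactone group and a further ring oxygen. It gives dihydrogen, `[H][H]`, and the ring `[O-]C1=[C:7]=[O+:8]CO1`, drawn with an oxide and an oxonium centre. C7-H7a breaks, C7-H7b breaks and H7a-H7b forms. In the calculation, the product end of the path is one complex in which the product molecules lie side by side.

Reactant end of the path, transition state, product end: in that order, the named atoms' IAO charges, at B3LYP-D3(BJ)/def2-SVP, in e: O8 -0.38, -0.25, -0.19; C7 -0.11, -0.06, -0.03; H7a 0.14, -0.02, -0.01; H7b 0.17, 0.13, 0.01. H7a is one of the two hydrogens on the ring methylene carbon, and on the way to the transition state H7a has become more negative by 0.16 e: the largest such shift among the named atoms. O8 is the ring ether oxygen bonded to that methylene carbon, with the second methylene group of the ring on its other side, and the largest shift toward positive charge among the named atoms on the way to the transition state is O8's: 0.13 e. Most of the shift in charge on the named atoms is done by the transition state.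

Bond by bond, the Wiberg order (IAO basis, at B3LYP-D3(BJ)/def2-SVP) at the reactant end of the path, the transition state, the product end: H7a-H7b 0.00, 0.50, 0.98; C7-H7a 0.92, 0.36, 0.01; C7-H7b 0.93, 0.45, 0.02; C7-O8 0.97, 1.31, 1.57. Over the bonds that form or break (H7a-H7b, C7-H7a and C7-H7b), and not over those that only change their order, the synchronicity at the transition state comes to 0.94; at 1 all of them would have gone through the same share of their change in bond order. H7a is bonded to C7 in the reactant as drawn and to H7b in the dihydrogen as drawn. Reactant end of the path, transition state, product end: in that order, the sum of the Wiberg orders of the changing bonds that end at one atom: H7a (H7a-H7b and C7-H7a): 0.92, 0.86, 0.99, the transition state's neither the lowest nor the highest of the three by as much as 0.10. For the departure of dihydrogen from the methylene carbon C7 the calculation gives a barrier of 91.7 kcal/mol in electronic energy above the minimum at the reactant end of the path at ωB97M-V/def2-TZVP//B3LYP-D3(BJ)/def2-SVP in the gas phase.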